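Student: At the saddle point of this step, how far have the new bonds come, and how high is the climb to reach it?

Tutor: Let us begin with the drawing and leave the energies for the end. Here is the whole step: `CC(C)[C:1]#[N+:7][C-:9](C)C.N#CC[N:4]=[CH2:2]>>CC(C)[C:1]1=[N:7][C:9](C)(C)[N:4](CC#N)[CH2:2]1`. As drawn, from left to right, this step is a 1,3-dipolar cycloaddition of a nitrile ylide to an imine. Partner A is `C[C-:9](C)[N+:7]#[C:1]C(C)C`, which bears C1, N7 and C9, and partner B is `[CH2:2]=[N:4]CC#N`, which bears C2 and N4.

Read the structures atom by atom. In partner A, an isopropyl group sits on C1, C9 carries two methyl groups and the formal negative charge, and N7 between them holds the formal positive charge. In partner B, C2 is a methylene end, doubly bonded to N4, and N4 carries a cyanomethyl group. Two bonds form, C1-C2 and C9-N4, while C1-N7 drops from a triple to a double bond and C2-N4 drops to a single bond. The product holds a five-membered ring.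

So the questions are these. How long are the forming bonds at the saddle point, and how much bond is there yet? Which partner hands electrons to which? What does it take to bend each partner into its shape there?

Begin with the geometry. The optimised saddle point has 2.27 Å for C1-C2 and 2.71 Å for C9-N4 at the transition state. For comparison, the path ends with C1-C2 measuring 1.51 Å at the product end of the path and C9-N4 measuring 1.49 Å.

How much bond stands behind those distances? By bond order is meant the Wiberg bond order in the IAO basis, by charge the IAO charge, at B3LYP-D3(BJ)/def2-SVP. The bond order of C9-N4 at the transition state, 0.12, is smaller than that of C1-C2, 0.29. In terms of progress, C1-C2 stands at 24% of its change in bond order at the transition state, and C9-N4 stands at 11% of its change in bond order. On average the two forming bonds stand at 17% of their change in bond order, with a synchronicity of 0.61 at the transition state. The drawn double bond of partner B, C2-N4, has a bond order of 1.68 for C2-N4 at the transition state. Where does that put the saddle point between the two ends of the path? The saddle point is early.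

Now the electrons: which way do they move between the partners? Partner A has given up 0.24 e of charge at the transition state, and partner B has taken up 0.24 e of charge at the transition state. Look next at the frontier orbitals of the two partners. The gap from the HOMO of partner B to the LUMO of partner A at B3LYP-D3(BJ)/def2-SVP, 7.8 eV, is larger than the gap from the HOMO of partner A to the LUMO of partner B at B3LYP-D3(BJ)/def2-SVP, 4.0 eV.

Bending comes next. For what comes now, the level is ωB97M-V/def2-TZVP//B3LYP-D3(BJ)/def2-SVP in the gas phase, the energies are given in free energy (low modes after Grimme, 1 M) and a barrier is counted from the separated molecules, unless something else is named. What does each partner pay to take up its shape at the saddle point? The electronic distortion energy of partner A at B3LYP-D3(BJ)/def2-SVP in the gas phase, 5.8 kcal/mol, and that of partner B, 5.6 kcal/mol, are about the same. Facing that cost stands an electronic interaction energy of -18.2 kcal/mol between the two distorted partners at the transition state at B3LYP-D3(BJ)/def2-SVP in the gas phase.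

How high is the climb, then? The calculation arrives at a 10.1 kcal/mol barrier in free energy (low modes after Grimme, 1 M) above the separated molecules at ωB97M-V/def2-TZVP//B3LYP-D3(BJ)/def2-SVP in the gas phase. And where does the step end? It finishes with a reaction energy of -53.7 kcal/mol in free energy (low modes after Grimme, 1 M) between the separate, relaxed molecules of the two sides at ωB97M-V/def2-TZVP//B3LYP-D3(BJ)/def2-SVP in the gas phase.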